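Student: In this silyl shift from carbon to oxygen, how do I follow what the atoms do along the path, and how high does the energy go?

Let us begin at the reactant end, with the molecule as it is drawn: `CO[C:9](=[O:5])[CH2:6][Si:1](C)(C)C`. The silicon atom Si1 carries three methyl groups and is bonded to the methylene carbon C6. That carbon is bonded to the ester carbon C9, and C9 holds the methoxy group and the carbonyl oxygen O5. Si1 and O5 are three bonds apart and have no bond between them.

Now look at the product, `CO[C:9]([O:5][Si:1](C)(C)C)=[CH2:6]`. The silyl group sits on O5, and C6 has become a terminal methylene carbon. Reading one drawing against the other gives the full list of changes. Si1-O5 forms. Si1-C6 breaks. C6-C9 rises to a double bond, and C9-O5 drops to a single bond. No atom leaves the molecule; the whole event is a move of silicon from one end of the three-atom chain C6, C9, O5 to the other end.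

That leaves several open questions. How many stages does the path have? Where on it does the transition state lie? How far along is each of the two bonds to silicon at a given point? And how high is the climb?

Two conventions are needed for what comes next. On the bonding side, charges are IAO charges and bond orders are Wiberg bond orders in the IAO basis. On the energy side, barriers are counted from the minimum at the reactant end of the path; unless something else is named they are given in electronic energy, in the gas phase, at B3LYP-D3(BJ)/def2-SVP.

On the number of stages, the path has a single stage.

Next we walk along it, and the things to watch are the two distances from silicon, one to the oxygen and one to the carbon. Take a point at the start of the stretch and look at where Si1 stands relative to O5 and C6: 1% into the stretch of the path in which the bonds change, the electronic energy at B3LYP-D3(BJ)/def2-SVP in the gas phase stands at 17.2 kcal/mol above the minimum at the reactant end of the path; Si1-O5 is 2.49 Å long (bond order 0.07), Si1-C6 is 1.96 Å long (0.78).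

Move on toward the middle of the stretch and keep your eye on the same two contacts of the silicon atom, reading both lengths and both bond orders again. In the calculation, 49% into that stretch the energy stands at 39.7 kcal/mol; Si1-O5 is 2.02 Å long (bond order 0.34), Si1-C6 is 2.26 Å long (0.46).

You asked, in effect, when each bond to silicon is midway through its change. For the new bond, Si1-O5 reaches half of its change at 52% of the stretch of the path in which the bonds change. For the old one, Si1-C6 reaches half of its change at 53% of that stretch.

Where is the top of the path? The computed profile says that the transition state lies at 57% of that stretch, and judged by how far the bond changes have come, the transition state is central.

What remains is the height of the climb. The path itself yields a barrier of 40.7 kcal/mol in electronic energy above the minimum at the reactant end of the path at B3LYP-D3(BJ)/def2-SVP in the gas phase. On the same geometries, the second method returns a barrier of 37.0 kcal/mol in electronic energy above the minimum at the reactant end of the path at ωB97M-V/def2-TZVP//B3LYP-D3(BJ)/def2-SVP in the gas phase.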